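In `C[S@@:7](=[N:8]C(=O)c1ccco1)[C:1](C)(C)[CH3:9]>>C[S:7][NH:8]C(=O)c1ccco1.C[C:1](C)=[CH2:9]` the sulfur S7 bears three groups: a methyl group, a tert-butyl group bound through its quaternary carbon C1, and N8, drawn with a double bond to sulfur. N8 carries a carbonyl group, and that carbonyl carbon bears a furan ring. C1 holds two methyl groups besides C9, the methyl carbon that bears H9. Read along the drawing, the reacting atoms lie in a chain: N8, S7, C1, C9, H9. The step drawn here, read from left to right, is a syn elimination of a sulfilimine over five centres, the nitrogen taking the beta hydrogen, giving an alkene and a sulfenamide. Between these atoms the H9-C9 bond breaks and the H9-N8 bond forms. The C1-S7 bond breaks as well, and C9-C1 rises to a double bond. The sulfur-nitrogen bond is drawn single on the product side. The new molecules are the alkene `[CH2:9]=[C:1](C)C`, with its double bond between C1 and C9, and the sulfenamide `C[S:7][NH:8]C(=O)c1ccco1`, where N8 bears the former H9 and the acyl group and S7 now has only the methyl group and N8 as neighbours. The geometries come from B3LYP-D3(BJ)/def2-SVP; the barriers, electronic energies in the gas phase, count from the reactant at its lowest located minimum. At M06-2X/def2-TZVP this step's barrier is 30.8 kcal/mol, at ωB97M-V/def2-TZVP 32.1 kcal/mol: a move by +1.3 kcal/mol. Over 95 steps of the class, computed alike, that change has a median of +1.2 kcal/mol; its middle eight tenths run from +0.8 kcal/mol to +1.6 kcal/mol: this step lies inside that span. On a next step computed alike the M06-2X/def2-TZVP barrier and the class's median together estimate the barrier that ωB97M-V/def2-TZVP would give, allowance 0.4 kcal/mol: it held in eight of ten or more of these steps. Before anything is added, this step's two barriers stand 1.3 kcal/mol apart; the sum with the median, 32.0 kcal/mol, is 0.1 kcal/mol off, within the allowance. This step is itself among the 95 steps counted.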